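`CC[N+:2](=[CH2:1])[O-:5].CC[CH:3]=[C:4](C)C`

Start with what sits where. The nitrone carbon C1 is a plain methylene end with two hydrogens on it. Its neighbour N2 carries an ethyl group and is drawn with a positive charge, and O5 hangs on N2 with a negative charge. On the alkene, C3 carries one hydrogen and an ethyl group, while C4 next to it carries two methyl groups and no hydrogen.

The step as drawn is `CC[N+:2](=[CH2:1])[O-:5].CC[CH:3]=[C:4](C)C>>CC[N:2]1[CH2:1][C:4](C)(C)[C@@H:3](CC)[O:5]1`. The step drawn here, read from left to right, is a 1,3-dipolar cycloaddition of a nitrone to an alkene.

Read the two sides against each other. C1 ends up joined to C4, so the methylene end goes onto the carbon with the two methyl groups. O5 ends up joined to C3, the carbon with the ethyl group. Two bonds form, C1-C4 and O5-C3. C1-N2 drops to a single bond, and so does C4-C3. The drawn product holds a ring of five atoms: N2, C1, C4, C3 and O5. N2 and C3 each keep their ethyl group, and C4 keeps its two methyl groups. The charges drawn on N2 and O5 are gone on the right. The path in the calculation is the endo one, with the ethyl group on C3 as the reference group.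

All numbers from here on come from the calculation, and energies are given in electronic energy at B3LYP-D3(BJ)/def2-SVP in the gas phase and a barrier is counted from the complex of the two partners, unless something else is named. Bond orders are Wiberg bond orders in the IAO basis.

How far apart do C1 and C4 stand, and O5 and C3, at a point on the climb? In the calculation, the point at 25% of the stretch of the path in which the bonds change has an electronic energy at B3LYP-D3(BJ)/def2-SVP in the gas phase of 12.4 kcal/mol above the complex of the two partners, with 2.43 Å for C1-C4 (bond order 0.15), 2.38 Å for O5-C3 (0.13).

Where does the transition state lie? The transition state is reached at 47% of the stretch of the path in which the bonds change. And how far have the bond changes come there? Judged by how far the bond changes have come at the transition state, 39% on average (under 40% early, over 60% late), the transition state is early; the per cent of the stretch says where it lies on the way, which is another measure.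

How high is the top? The calculation gives a barrier that comes to 16.8 kcal/mol in electronic energy above the complex of the two partners at B3LYP-D3(BJ)/def2-SVP in the gas phase. Right beside it stands a barrier that comes to 20.8 kcal/mol in electronic energy above the complex of the two partners at ωB97M-V/def2-TZVP//B3LYP-D3(BJ)/def2-SVP in the gas phase.

Along the path the bonds change in one stage.

How do C1-C4 and O5-C3 stand past the transition state? On the computed path, the point at 51% of the stretch of the path in which the bonds change has an electronic energy at B3LYP-D3(BJ)/def2-SVP in the gas phase of 16.5 kcal/mol above the complex of the two partners, with 2.10 Å for C1-C4 (bond order 0.46), 2.13 Å for O5-C3 (0.38). At 51% of that stretch the path is not yet at its end: the energy there lies 37.7 kcal/mol above the minimum at the product end of the path. The computed step carries a -21.2 kcal/mol reaction energy in electronic energy between the minima at the two ends of the path at B3LYP-D3(BJ)/def2-SVP in the gas phase.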